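Question: for the boat, s-cis transition state of the step `CO[C:8]([O:4][C@H:5](C(N)=O)[CH:6]=[CH2:7])=[CH2:3]>>CO[C:8](=[O:4])[CH2:3][CH2:7]/[CH:6]=[CH:5]/C(N)=O`, how high is the barrier, how long are the changing bonds at the saddle point, and where on the path does that point lie?

The forecaster reasoned that the six atoms O4, C8, C3, C7, C6 and C5 would rearrange in one cyclic transition state. As drawn, from left to right, this step is a Claisen-type [3,3]-sigmatropic rearrangement of an allyl vinyl or allyl aryl ether, sulfide or amine.

The drawing fixes the bonds: C3-C7 forms, O4-C5 breaks, C8-O4 rises to a double bond, C5-C6 rises to a double bond, C3-C8 drops to a single bond and C6-C7 drops to a single bond. C8 bears a methoxy group and C5 bears an amide group. In the transition state asked about, the six reacting atoms form a ring that lies roughly as in the boat form of cyclohexane. The carbonyl group on C5 is s-cis there, with its oxygen on the same side of its bond to C5 as the forming double bond C5-C6.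

For the height, the forecaster assumed that the methoxy group would already have lowered the barrier of a chair path. It expected the boat to cost a penalty on top of that barrier. The forecaster reasoned that eclipsing of the two partial bonds and a flagpole-type contact between the central atoms C8 and C6 would be the source of that penalty.

For the geometry, the forecaster reasoned that the lone pairs on the methoxy oxygen would stabilize the positive character developing at C8. It expected that help to let the breaking side run ahead of the making side. The amide group on C5 was thought to pull electron density from C5 and to help the breaking side along as well. The forecaster judged that O4-C5 would be clearly stretched at the saddle point and that C3-C7 would still be long. It concluded that this balance of bond breaking and bond making would put the transition state near the middle of the path.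

Now the calculation. Unless something else is named, an energy here is an electronic energy at ωB97M-V/def2-TZVP on geometries from B3LYP-D3(BJ)/def2-SVP in the gas phase, and a barrier is counted from the reactant at its lowest located minimum. The climb comes out as a barrier of 26.7 kcal/mol in electronic energy above the reactant at its lowest located minimum at ωB97M-V/def2-TZVP//B3LYP-D3(BJ)/def2-SVP in the gas phase. The blind forecast of 27.0 kcal/mol for the barrier in electronic energy above the reactant at its lowest located minimum at ωB97M-V/def2-TZVP//B3LYP-D3(BJ)/def2-SVP in the gas phase was 0.3 kcal/mol too high, which counts as a hit. Over the whole step the calculation has a reaction energy in electronic energy between the separate, relaxed molecules of the two sides at ωB97M-V/def2-TZVP//B3LYP-D3(BJ)/def2-SVP in the gas phase that comes to -37.0 kcal/mol.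

The optimised saddle point carries a single imaginary frequency of 386i cm-1. The new bond finishes as C3-C7 at 1.54 Å at the product end of the path, against C3-C7 at 2.72 Å at the transition state. The forecast of 2.30 Å for C3-C7 was 0.42 Å too short. The breaking bond begins as O4-C5 at 1.42 Å at the reactant end of the path and goes on to O4-C5 at 1.88 Å at the transition state. The forecast of 2.10 Å for O4-C5 was 0.22 Å too long.

How far have the bonds come at this point? The bond orders are of Wiberg's kind, in the IAO basis and the charges are IAO charges, at B3LYP-D3(BJ)/def2-SVP. The computed structure has C3-C7 with a bond order of 0.18 at the transition state and O4-C5 with a bond order of 0.47. The ring bonds that the drawing turns into double bonds appear as C8-O4 with a bond order of 1.27 and C5-C6 with a bond order of 1.27. Those that the drawing turns into single bonds appear as C3-C8 with a bond order of 1.53 and C6-C7 with a bond order of 1.68. C3-C7 has made 18% of its change in bond order, and O4-C5 has made 49% of its change in bond order. The two forming and breaking bonds have made 34% of their change in bond order on average, with a synchronicity of 0.52 at the transition state. Of the stretching of the two forming and breaking bonds in the imaginary mode, O4-C5 makes up 73%. Along the path the bonds change in one stage. Along the path O4-C5 changes before C3-C7. The blind forecast that the transition state would be central does not hold: the saddle point is early.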